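The bonds to be made and broken in `C/[CH:9]=[CH:1]/C(=[OH+])[C:2](Cl)=[CH2:8]>>C[C@@H:9]1[CH2:8][C+:2](Cl)C(O)=[CH:1]1` lie among four labelled carbons: C8, C2, C1 and C9. As drawn, from left to right, this step is a Nazarov cyclisation. One bond forms, C8-C9, and none breaks; C8-C2 drops to a single bond, and C1-C9 drops to a single bond.

The reactant is a cation, a ketone protonated on its oxygen, and that oxygen bears a hydrogen and the formal positive charge. The carbonyl carbon carries two alkenyl arms. One arm is attached through C1, which bears a hydrogen and is doubly bonded to C9; C9 bears a methyl group and a hydrogen. This double bond is drawn trans, with the methyl group on C9 opposite the carbonyl carbon on C1. The other arm is attached through C2, which bears a chlorine atom and is doubly bonded to C8, a methylene end. A chain of five carbons thus runs C9, C1, the carbonyl carbon, C2, C8, and its two ends, C9 and C8, are the atoms that have to meet.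

The product is a five-membered carbocycle, closed by the new C8-C9 bond. C9 is now a stereocentre bearing the methyl group and a hydrogen, and C8 is a ring methylene. C2 keeps its chlorine and now bears the formal positive charge. The former carbonyl carbon bears a hydroxyl group and a double bond to C1.

Gas phase, electronic energies, barriers from the reactant at its lowest located minimum; the geometries come from B3LYP-D3(BJ)/def2-SVP. 21.1 kcal/mol at B3LYP-D3(BJ)/def2-SVP, 19.9 kcal/mol at ωB97M-V/def2-TZVP: this step's barrier moves by -1.2 kcal/mol between the two. The 130 steps of its class computed alike show -1.2 kcal/mol in the median for that change, eight of ten between -3.5 kcal/mol and +0.6 kcal/mol: this step lies inside that span. What to allow for on a next step of this class computed alike: 2.3 kcal/mol around the barrier at B3LYP-D3(BJ)/def2-SVP with the class's median added, as in eight of ten or more of these steps. For this step the sum is 19.9 kcal/mol and the barrier at ωB97M-V/def2-TZVP 19.9 kcal/mol: 0.0 kcal/mol apart, within the allowance; taken as it is, the barrier at B3LYP-D3(BJ)/def2-SVP misses that at ωB97M-V/def2-TZVP by 1.2 kcal/mol; this step is itself among the 130 steps counted.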